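The forecaster's first look fell on this step: `CCO[C:4]1=[CH:3][C@H:2]([B:1]2OCCO2)[CH:5]=[CH:7]1>>CCO[C:4]1=[CH:7][C@@H:5]([B:1]2OCCO2)[CH:2]=[CH:3]1`. The forecaster pictured a bridging transition state with boron lying over the ring between C2 and C5. The main ring of the reactant has five carbon atoms, and the boryl group is itself a five-membered ring of boron, two oxygens and two carbons. In the reactant B1 stands on C2, the ring carbon that carries no double bond, and the ethoxy group stands on C4. C4 is doubly bonded to C3, C5 is doubly bonded to C7, and a single bond joins C7 to C4. In the product B1 stands on C5, with the double bonds now between C2 and C3 and between C4 and C7. B1-C5 forms and B1-C2 breaks. C2-C3 and C7-C4 each rise to a double bond, and C5-C7 and C4-C3 each drop to a single bond.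

The forecaster reasoned that the empty p orbital of boron could overlap with the developing allylic pi system throughout the shift. The forecaster argued that this overlap would make the shift an easy one. The forecaster judged that the two oxygen atoms of the boryl ring would donate into boron and blunt its acceptor character. Such donation should raise the barrier somewhat relative to a dialkylboryl group, but it should stop short of making the shift hard. The forecaster inferred a figure for the barrier from these two effects. The forecaster assumed that the ethoxy group would sit on a doubly bonded carbon of a conjugated diene on both sides. The forecaster concluded that reactant and product would be close in energy and that the transition state should lie midway. The forecaster pictured the breaking B1-C2 bond as stretched and the forming B1-C5 bond as a little longer but of similar length. A nearly symmetric bridge of this kind would make the transition state central.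

The step drawn here, read from left to right, is a [1,5]-sigmatropic shift of a boryl group around a cyclopentadiene ring. The two sides of this step are mirror images of one molecule, which a drawing without stereo marks does not show: the step is degenerate.

Energies come next, starting from the two ends of the path. The setting, unless another is named: free energy (harmonic, 1 atm), ωB97M-V/def2-TZVP//B3LYP-D3(BJ)/def2-SVP, the gas phase, with a barrier measured from the reactant at its lowest located minimum. For the overall step the calculation returns a 0.0 kcal/mol reaction energy at ωB97M-V/def2-TZVP//B3LYP-D3(BJ)/def2-SVP in the gas phase, in free energy (harmonic, 1 atm), between the reactant and the product, each at its lowest located minimum. The climb to the saddle point is the next question. On the geometries optimised at B3LYP-D3(BJ)/def2-SVP, the saddle point's and those of the minima on both sides, the barrier in free energy (harmonic, 1 atm) above the reactant at its lowest located minimum in the gas phase comes to 16.6 kcal/mol at B3LYP-D3(BJ)/def2-SVP, 16.9 kcal/mol at B3LYP-D3(BJ)/6-31G(d), 18.7 kcal/mol at B3LYP-D3(BJ)/def2-TZVP, 16.4 kcal/mol at ωB97X-D/def2-SVP and 17.7 kcal/mol at ωB97M-V/def2-TZVP. The blind forecast of 22.0 kcal/mol for the barrier in free energy (harmonic, 1 atm) above the reactant at its lowest located minimum at ωB97M-V/def2-TZVP//B3LYP-D3(BJ)/def2-SVP in the gas phase proved 4.3 kcal/mol too high. Does a continuum medium move this barrier? At B3LYP-D3(BJ)/def2-SVP, in electronic energy, the SMD (solvation model based on density) continuum model of acetonitrile in place of the gas phase moves the barrier, counted from the reactant at its lowest located minimum, by 0.6 kcal/mol: the two values count as about the same. In the same way, at B3LYP-D3(BJ)/def2-SVP, in electronic energy, the SMD (solvation model based on density) continuum model of toluene in place of the gas phase moves the barrier, counted from the reactant at its lowest located minimum, by 0.5 kcal/mol: the two values count as about the same.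

Geometry comes next, beginning with the bond that breaks. The optimised reactant has B1-C2 at 1.58 Å at the reactant end of the path. The saddle point has B1-C2 at 1.75 Å at the transition state. The forecast of 1.98 Å for B1-C2 proved 0.23 Å too long. The bond that forms is the next to ask about. The saddle point holds B1-C5 at 1.79 Å. The forecast of 2.10 Å for B1-C5 proved 0.31 Å too long. Further on stands B1-C5 at 1.58 Å at the product end of the path. Set side by side at the saddle point, B1-C2 at the transition state, 1.75 Å, is shorter than B1-C5, 1.79 Å.

Bond orders give a second view of the same structure. By bond order is meant the Wiberg bond order in the IAO basis, by charge the IAO charge, at B3LYP-D3(BJ)/def2-SVP. The two bonds to boron show a B1-C5 bond order of 0.49 at the transition state and a B1-C2 bond order of 0.55. Two of the ring bonds drawn single in the reactant show a C2-C3 bond order of 1.27 and a C7-C4 bond order of 1.37. The two drawn double there show a C5-C7 bond order of 1.30 and a C4-C3 bond order of 1.40.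

Charges on the three atoms at the centre of the shift come next, each beside its value in the reactant. Boron carries a charge of 0.50 e on B1 at the reactant end of the path, beside a charge of 0.49 e on B1 at the transition state. The carbon that gives up boron has a charge of -0.25 e on C2 at the reactant end of the path, beside a charge of -0.20 e on C2 at the transition state. The carbon that receives it has a charge of -0.13 e on C5 at the reactant end of the path, beside a charge of -0.19 e on C5 at the transition state.

What remains is the course of the bond changes along the path. Along the path the bonds change in one stage. How far have the two bonds to boron come at the saddle point? B1-C5 has covered 51% of the way to its product bond order at the transition state, and B1-C2 has covered 41% of the way to its product bond order. On average the two forming and breaking bonds stand at 46% of their change in bond order. As for the position of the transition state, the blind forecast that the transition state would be central holds: the transition state is central.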